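`FC(F)(F)[C:7]([CH:1]=[CH2:3])=[O:8].CCO[CH:4]=[CH2:2]`

The trifluoromethyl group sits on C7, the carbonyl carbon of trifluoromethyl vinyl ketone, bonded to the reacting oxygen O8 and to C1; the ethoxy group sits on C4 of ethyl vinyl ether, itself a reacting atom. The reaction as drawn is `FC(F)(F)[C:7]([CH:1]=[CH2:3])=[O:8].CCO[CH:4]=[CH2:2]>>CCO[C@H:4]1[CH2:3][CH:1]=[C:7](C(F)(F)F)[O:8][CH2:2]1`. The step drawn here, read from left to right, is a hetero-Diels-Alder reaction of a heterodiene with an alkene. The heterodiene is the four-atom chain O8, C7, C1, C3 of the ketone, in which the carbon-oxygen double bond C7-O8 is joined through the single bond C1-C7 to the carbon-carbon double bond C3-C1. C3 is a methylene end, and O8 is bonded to C7 alone. The alkene is the double bond C4-C2 of the ether: C2 is a methylene end, and C4 bears one hydrogen and the ethoxy oxygen. Two bonds form: C3-C4 joins the methylene end of the ketone to the ethoxy-bearing carbon, and O8-C2 joins the carbonyl oxygen to the other alkene carbon. C7-O8, C3-C1 and C4-C2 each drop to a single bond, and C1-C7 rises to a double bond. The product is a six-membered ring of five carbons and O8; C7 bears the trifluoromethyl group, and C4 bears the ethoxy group and one hydrogen. One level throughout, B3LYP-D3(BJ)/def2-SVP, geometries and harmonic frequencies included; 298.15 K, ideal gases at 1 atm each; in this class two molecules meet at the saddle point; each barrier is taken from the separated molecules. Three terms lead from the electronic barrier to the free energy of activation: zero-point energy, thermal enthalpy, and minus the temperature times the entropy, each as a change. +15.2 kcal/mol: that is the correction of this step, whose barrier is 18.2 kcal/mol in electronic energy and 33.4 kcal/mol in free energy. At the saddle point the two partners travel and tumble as one body; the free motion that is lost shows in the entropy term, +14.5 kcal/mol by itself. 153 of this class's steps give a median correction of +14.6 kcal/mol; their middle four fifths span +13.8 kcal/mol to +15.5 kcal/mol; the step told here lies inside that range. The rule to carry over: electronic barrier plus 14.6 kcal/mol gives the barrier in free energy, within 0.9 kcal/mol for at least four in five counted steps. Here: 32.8 kcal/mol by the sum, 33.4 kcal/mol by the calculation: 0.6 kcal/mol apart, inside the margin. With the geometries unchanged, a better level, ωB97M-V/def2-TZVP, gives this step an electronic barrier of 25.8 kcal/mol.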